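How high is the barrier to turning one ring past its neighbour, and which of our molecules climbs further? We begin at the board with `c1(ccccc1)-c1[n:6][c:1](-[c:4]2[cH:2]ccc[c:7]2[CH3:3])[c:5](CN)c(N)n1`, molecule A, where a benzene ring carrying a methyl group hangs on a pyrimidine ring. Beside it we put `[c:12]1([cH:9]ccc[c:13]1[CH3:8])-[c:10]1[n:14]n(-c2ccc(F)cc2F)c[c:11]1[CH2:15]N1CCC(CC1)N1CCCCC1`, molecule B, where the same methyl-bearing benzene ring hangs on a pyrazole ring. Both energies and geometries were obtained with the neural network potential OrbMol v2. In both drawings a single bond joins the benzene ring to a ring holding nitrogen, and that bond is our axis. In each the step is a turn around the bond linking two aromatic rings, through the plane. On the benzene side the two drawings read alike, with a methyl group on one flank of the axis carbon and a hydrogen on the other. The partner ring is where they part: in molecule A, C1 sits between N6 and C5 of the pyrimidine, while in molecule B, C10 sits between N14 and C11 of the pyrazole. The molecules differ in more than the groups next to the axis. The pyrimidine also carries an amino group and a phenyl ring, and the pyrazole carries a difluorophenyl ring on its other nitrogen.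

We read molecule A first, turning about C4-C1. Next to the axis of molecule A, C7 bears a methyl group, C2 bears a hydrogen, C5 bears a methylene carbon and N6 is bare. In the flat form of molecule A C7 lines up with N6, and C2 with C5. Before the turn the twist of one ring against the other of molecule A is about 65°, at the saddle point 13°, after the turn about 65°. Where C7 of molecule A passes N6, the nearest approach is H3···N6 at 2.42 Å.

Now we go through molecule B the same way. Next to the axis of molecule B, C9 bears a hydrogen, C13 bears a methyl group, N14 is bare and C11 bears a methylene carbon. At the transition state C13 of molecule B faces N14 and C9 faces C11. At the transition state the twist about C12-C10 of molecule B comes to 3°; it is about 60° before the turn and about 45° after the turn. On the edge where C13 of molecule B faces N14, the closest contact at the transition state is H8···N14 at 2.51 Å. The methylene carbon C15 on C11 carries a piperidine ring, which in turn carries a second piperidine ring. A turn about C11-C15 of molecule B comes with the motion.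

Energies are gas-phase electronic energy, counted from the starting minimum. On the board we write a climb of 14.0 kcal/mol to the saddle point for molecule A, and beside it a saddle point 4.6 kcal/mol above the start for molecule B. Each barrier comes from one starting conformer only. The end of molecule A lies at 0.3 kcal/mol against the start, which counts as level, and the end of molecule B lies at 0.9 kcal/mol against the start, which counts as level. We set the two climbs side by side. Molecule A has the higher barrier, 9.4 kcal/mol above that of molecule B. We add a note on the search beneath these numbers. One way over the top was computed per molecule, and others may exist. We finish with a note on the energies themselves. The potential mimics ωB97M-V in def2-TZVPD.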